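Here are the bonds to be made, in the step as drawn: `COC(=O)[N-:7][N+:1](C)=[CH2:9].Brc1ccc([C:5]#[CH:3])cc1>>COC(=O)[N:7]1[N:1](C)[CH2:9][C:5](c2ccc(Br)cc2)=[CH:3]1`. You need C9-C5 to form and N7-C3 to form. C9-N1 drops to a single bond, and C5-C3, a triple bond on the left, ends as a double bond. What do you get? The product holds a five-membered ring, with the bromophenyl group on C5. The step drawn here, read from left to right, is a 1,3-dipolar cycloaddition of an azomethine imine to an alkyne.

Now the open questions. How high is the barrier of this step? And when somebody quotes you "the barrier", which number do they mean, and counted from where? One saddle point carries several correct numbers, so let us walk through them.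

What follows is electronic energy at ωB97M-V/def2-TZVP on geometries from B3LYP-D3(BJ)/def2-SVP in the gas phase, with each barrier counted from the separated molecules, wherever nothing else is named. On that count, the step faces a barrier of 6.8 kcal/mol in electronic energy above the separated molecules at ωB97M-V/def2-TZVP//B3LYP-D3(BJ)/def2-SVP in the gas phase. What changes with the kind of energy? With zero-point energy in the count, you read a barrier of 7.7 kcal/mol in electronic energy with zero-point energy above the separated molecules at ωB97M-V/def2-TZVP//B3LYP-D3(BJ)/def2-SVP in the gas phase. The enthalpy of activation is the difference in enthalpy between the saddle point and the starting molecules, the heat taken up at constant pressure in reaching the saddle point. Here the step has a barrier of 7.5 kcal/mol in enthalpy above the separated molecules at ωB97M-V/def2-TZVP//B3LYP-D3(BJ)/def2-SVP in the gas phase. Free energy is the next stop, and there you meet a barrier of 19.6 kcal/mol in free energy (harmonic, 1 atm) above the separated molecules at ωB97M-V/def2-TZVP//B3LYP-D3(BJ)/def2-SVP in the gas phase. What about the treatment of the low modes? Treat them after Grimme and you meet a barrier of 21.0 kcal/mol in free energy (low modes after Grimme, 1 atm) above the separated molecules at ωB97M-V/def2-TZVP//B3LYP-D3(BJ)/def2-SVP in the gas phase. And the standard state? Move to the other standard state and you arrive at a barrier of 19.1 kcal/mol in free energy (low modes after Grimme, 1 M) above the separated molecules at ωB97M-V/def2-TZVP//B3LYP-D3(BJ)/def2-SVP in the gas phase. The harmonic treatment at that standard state gives a barrier of 17.7 kcal/mol in free energy (harmonic, 1 M) above the separated molecules at ωB97M-V/def2-TZVP//B3LYP-D3(BJ)/def2-SVP in the gas phase.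

So far every count began at the separated molecules. But the two partners also form a complex, the minimum at the reactant end of the path, and you may start there. From that minimum, the step shows a barrier of 12.3 kcal/mol in electronic energy above the complex of the two partners at ωB97M-V/def2-TZVP//B3LYP-D3(BJ)/def2-SVP in the gas phase. The free-energy count from there gives a barrier of 14.3 kcal/mol in free energy (low modes after Grimme, 1 M) above the complex of the two partners at ωB97M-V/def2-TZVP//B3LYP-D3(BJ)/def2-SVP in the gas phase. How far apart do the two zeros lie? Counted from the complex of the two partners the barrier in electronic energy at B3LYP-D3(BJ)/def2-SVP in the gas phase is 7.3 kcal/mol higher than counted from the separated molecules. The depth of the complex is no sharp number here: in a double-zeta basis close partners borrow each other's basis functions, and that lowers both the complex and the transition state by a few kcal/mol against the separated molecules.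

Where does the step lead? The step has a reaction energy that comes to -62.3 kcal/mol in electronic energy between the minima at the two ends of the path at B3LYP-D3(BJ)/def2-SVP in the gas phase. It also has a reaction energy that comes to -61.6 kcal/mol in electronic energy between the minima at the two ends of the path at ωB97M-V/def2-TZVP//B3LYP-D3(BJ)/def2-SVP in the gas phase.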